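`COc1ccccc1[C:6]([CH2:3][O:4][CH:2]=[CH2:7])=[CH2:9]`

A: The aryl ring with its ortho methoxy group sits on C6. C6 also carries the methylene C9 by a double bond and the methylene C3, which is bonded to O4. O4 bears the vinyl unit of C2 and C7. The step as drawn is `COc1ccccc1[C:6]([CH2:3][O:4][CH:2]=[CH2:7])=[CH2:9]>>COc1ccccc1[C:6](=[CH2:3])[CH2:9][CH2:7][CH:2]=[O:4]`.

B: Which bonds change?

A: C7-C9 forms between the two methylene ends, and O4-C3 breaks. C2-O4 rises to a double bond and C3-C6 rises to a double bond. C7-C2 drops to a single bond and C6-C9 drops to a single bond.

A: As drawn, from left to right, this step is a Claisen-type [3,3]-sigmatropic rearrangement of an allyl vinyl or allyl aryl ether, sulfide or amine.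

B: And the shape at the saddle point?

A: The calculation has the reacting atoms in a ring of six atoms, a chair.

B: What would one expect from the structures alone?

A: The forecaster reasoned that partial loss of the aryl conjugation with C6-C9 would add a small amount to the barrier. It reasoned that the step should be exothermic because a carbon-oxygen double bond and a carbon-carbon single bond would replace a carbon-carbon double bond and a carbon-oxygen single bond. The new alkene was thought to stay conjugated with the ring.

B: Then the climb itself. What convention do we use?

A: In what comes next, energies are given in electronic energy at ωB97M-V/def2-TZVP//B3LYP-D3(BJ)/def2-SVP in the gas phase and a barrier is counted from the reactant at its lowest located minimum, unless something else is named. The calculation gives a 31.7 kcal/mol barrier above the reactant at its lowest located minimum, in electronic energy at ωB97M-V/def2-TZVP//B3LYP-D3(BJ)/def2-SVP in the gas phase.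

A: The blind forecast of 31.0 kcal/mol for the barrier in electronic energy above the reactant at its lowest located minimum at ωB97M-V/def2-TZVP//B3LYP-D3(BJ)/def2-SVP in the gas phase proved 0.7 kcal/mol too low, which counts as a hit.

B: What does zero-point energy do to that?

A: Zero-point energy is the vibrational energy that a molecule keeps even in its lowest state. Including it leaves a 30.3 kcal/mol barrier above the reactant at its lowest located minimum, in electronic energy with zero-point energy at ωB97M-V/def2-TZVP//B3LYP-D3(BJ)/def2-SVP in the gas phase.

B: Enthalpy?

A: That count comes to a 29.9 kcal/mol barrier above the reactant at its lowest located minimum, in enthalpy at ωB97M-V/def2-TZVP//B3LYP-D3(BJ)/def2-SVP in the gas phase.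

B: And free energy?

A: The harmonic treatment yields a 31.5 kcal/mol barrier above the reactant at its lowest located minimum, in free energy (harmonic, 1 atm) at ωB97M-V/def2-TZVP//B3LYP-D3(BJ)/def2-SVP in the gas phase. Treating the low modes by Grimme's scheme yields a 30.9 kcal/mol barrier above the reactant at its lowest located minimum, in free energy (low modes after Grimme, 1 atm) at ωB97M-V/def2-TZVP//B3LYP-D3(BJ)/def2-SVP in the gas phase.

B: What about a molar standard state?

A: The harmonic value there is a 31.5 kcal/mol barrier above the reactant at its lowest located minimum, in free energy (harmonic, 1 M) at ωB97M-V/def2-TZVP//B3LYP-D3(BJ)/def2-SVP in the gas phase. The Grimme value there is a 30.9 kcal/mol barrier above the reactant at its lowest located minimum, in free energy (low modes after Grimme, 1 M) at ωB97M-V/def2-TZVP//B3LYP-D3(BJ)/def2-SVP in the gas phase.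

B: Is the lowest minimum of the reactant the one possible starting point?

A: The minimum at the reactant end of the path is a starting point of its own, and from it the count shows a 28.3 kcal/mol barrier above the minimum at the reactant end of the path, in electronic energy at ωB97M-V/def2-TZVP//B3LYP-D3(BJ)/def2-SVP in the gas phase.

B: Where does the step lead?

A: The path ends with a reaction energy that comes to -20.9 kcal/mol between the minima at the two ends of the path, in electronic energy at ωB97M-V/def2-TZVP//B3LYP-D3(BJ)/def2-SVP in the gas phase. The geometry method gives a reaction energy that comes to -19.1 kcal/mol between the minima at the two ends of the path, in electronic energy at B3LYP-D3(BJ)/def2-SVP in the gas phase. Another count gives a reaction energy that comes to -17.6 kcal/mol between the reactant and the product, each at its lowest located minimum, in electronic energy at ωB97M-V/def2-TZVP//B3LYP-D3(BJ)/def2-SVP in the gas phase.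

A: The blind forecast of -20.0 kcal/mol for the reaction energy in electronic energy between the reactant and the product, each at its lowest located minimum at ωB97M-V/def2-TZVP//B3LYP-D3(BJ)/def2-SVP in the gas phase proved 2.4 kcal/mol too low.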